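Both as drawn, the first reaction `[H]/[N:10]=[C:13](\C)C(C)(N)[CH:9](O)[OH:2]>>CC(N)([CH:13](C)[NH2:10])[C:9](O)=[O:2]` and the second reaction `C/[C:12](N)=[C:3](/O)[C:8](N)=[O:11]>>C[C:12]1(N)[O:11][C:8](N)=[C:3]1O`.

Start with what goes in. `[H]/[N:10]=[C:13](\C)C(C)(N)[CH:9](O)[OH:2]` is an open chain with a quaternary carbon in the middle, and that carbon carries a methyl group and an amino group. On one side of it sits C13, the carbon of an imine: it has a double bond to N10 and a methyl group, and N10 itself holds one hydrogen. On the other side sits C9, which carries two hydroxyl groups and the hydrogen H9. One of these hydroxyl groups is O2 with H2 on it.

Two hydrogens move across. H9 goes from carbon to carbon: C9-H9 breaks and C13-H9 forms. H2 goes from oxygen to nitrogen: O2-H2 breaks and N10-H2 forms. The heavy-atom bonds adjust: C9-O2 rises to a double bond, and C13-N10 drops to a single bond. Count check: two bonds form, two bonds break. At the transition state the reacting atoms form a ring of six atoms: C13, N10, H2, O2, C9, H9, and back to C13. The quaternary carbon links C13 and C9 from outside that ring.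

What is there at the end is `C[CH:13]([NH2:10])C(C)(N)[C:9](=[O:2])O`. C9 is now the carbon of a carboxylic acid group, where the pair of hydroxyl groups was. N10 is now an amino nitrogen on a C13 that bears H9, where the imine was. The molecule has handed two hydrogens from one end of itself to the other, and no atom enters or departs.

How high is the barrier for this, and how does it read in each kind of energy? The conventions come once, for both reactions.

Each barrier is counted from the minimum at the reactant end of the path; all stand at ωB97M-V/def2-TZVP on geometries from B3LYP-D3(BJ)/def2-SVP in the gas phase. The frequencies at B3LYP-D3(BJ)/def2-SVP give the zero-point and thermal terms; the temperature is 298.15 K. The barrier of the first reaction, kind by kind, in kcal/mol: 48.1 (electronic energy), 44.2 (with zero-point energy), 43.8 (enthalpy), 44.9 (free energy, harmonic, 1 atm), 44.7 (free energy, low modes after Grimme, 1 M).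

Now the second reaction. `C/[C:12](N)=[C:3](/O)[C:8](N)=[O:11]` is again an open chain. C12 carries a methyl group and an amino group and is double-bonded to C3. C3 carries a hydroxyl group and is single-bonded to C8. C8 is the carbon of a primary amide, with an amino group and the carbonyl oxygen O11. C12, C3, C8 and O11 are four atoms in a row, joined double, single, double.

The two ends of the row meet: C12-O11 forms. Nothing breaks outright. The bonds along the row shift: C3-C12 drops to a single bond, C3-C8 rises to a double bond, C8-O11 drops to a single bond. At the transition state the reacting atoms form a ring of four atoms.

The product `C[C:12]1(N)[O:11][C:8](N)=[C:3]1O` has a four-membered ring of three carbons and one oxygen, with one double bond inside it. C12 now has four single bonds, to its methyl group, its amino group, C3 and O11. The carbonyl group is gone; C8 keeps its amino group and C3 keeps its hydroxyl group.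

What does the same walk through the five kinds of energy give here?

The barrier of the second reaction, kind by kind, in kcal/mol: 47.8 (electronic energy), 46.8 (with zero-point energy), 46.5 (enthalpy), 47.3 (free energy, harmonic, 1 atm), 47.2 (free energy, low modes after Grimme, 1 M).

The last kind of energy in each walk comes with a change of standard state.

Moving the standard state from 1 atm to 1 M leaves both free-energy barriers as they are: in each reaction one species goes in and one saddle point comes out.

Side by side now, from the drawings alone. Alike: each molecule bears methyl, amino and hydroxyl groups. Each ends with the same atoms it started with. In each, the reacting atoms make a ring at the transition state and double bonds change place.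

Different: that ring has six atoms in the first reaction and four in the second. The first reaction's product is still an open chain, while the second reaction's product holds a ring that its reactant did not have. The first reaction has two bonds that break, the second has none. The first trades an imine and a pair of hydroxyl groups for an amine and an acid. The second trades an amide carbonyl for a ring oxygen.

Of the things such pairs can be sorted by, in the first reaction a hydrogen is among the atoms whose bonds form or break, in the second reaction none is; both start from one molecule and end as one.

What does zero-point energy do to each barrier? In the calculation, zero-point energy shifts the first reaction's barrier by -3.9 kcal/mol and the second reaction's by -1.0 kcal/mol; 2.9 kcal/mol lies between the two steps, and the lower one is the first reaction's. And the step from enthalpy to free energy? Going from enthalpy to free energy (harmonic, 1 atm) moves the first reaction's barrier by +1.1 kcal/mol and the second's by +0.8 kcal/mol: about the same step in both.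

Where do the two zero-point steps sit among other computed reactions of their own sort? Among the 2,900 computed reactions from one molecule with a hydrogen among the atoms whose bonds form or break the zero-point step has a median of -3.7 kcal/mol and its first and last tenth at -5.5 kcal/mol and -2.6 kcal/mol: the first reaction's, -3.9 kcal/mol, lies between these two tenths. Likewise, the second reaction's zero-point step, -1.0 kcal/mol, lies between the first and the last tenth of the 4,051 computed reactions from one molecule with no hydrogen among the atoms whose bonds form or break: median -1.8 kcal/mol, first and last tenth -3.3 kcal/mol and -0.8 kcal/mol.

Where do the two barriers stand relative to each other at the two ends of the walk? In the end, the two barriers, within 1.0 kcal/mol of each other in electronic energy, lie 2.5 kcal/mol apart in free energy (low modes after Grimme, 1 M), the second reaction's the higher.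

Is that ordering of the zero-point steps common among such pairs? As in 81 of 100 pairs of this kind, the reaction with a hydrogen among the atoms whose bonds form or break has the lower zero-point step.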